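Let us stand at the board and read what sits on the reacting atoms in `O=c1o[cH:1][cH:3][cH:7][cH:2]1.CC(C)[C:6](C)=[CH2:9]>>CC(C)[C@:6]1(C)[C@@H:1]2OC(=O)[C@@H:2]([CH:7]=[CH:3]2)[CH2:9]1`. We start on the ring. C1 carries one hydrogen and is bonded to the ring oxygen. C2 also carries one hydrogen, and its neighbour is the carbonyl carbon. Between them, on the other side of the ring, lie C3 and C7, each with one hydrogen. Now the alkene partner. C9 is a methylene end with two hydrogens, while C6 carries a methyl group and an isopropyl group and no hydrogen at all.

As drawn, from left to right, this step is a Diels-Alder reaction of a 2-pyrone with an alkene.

Reading across the arrow, we see two new bonds: C2-C9 forms, and C1-C6 forms. C9-C6 drops to a single bond. C7-C3 rises to a double bond, while C2-C7 and C3-C1 drop to single bonds. In the drawn product C6 is bonded to C1, C9, the methyl group and the isopropyl group. C1 and C2 are now linked three ways: through the ring oxygen and the carbonyl carbon, through C3 and C7, and through C6 and C9.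

We write our conventions in the corner of the board. Unless something else is named, an energy here is an electronic energy at B3LYP-D3(BJ)/def2-SVP in the gas phase, and a barrier is counted from the complex of the two partners. The bond orders are of Wiberg's kind, in the IAO basis.

Now we walk the path from the reactant end. The atoms to watch are C2 and C9, and C1 and C6. At 23% of the stretch of the path in which the bonds change the electronic energy at B3LYP-D3(BJ)/def2-SVP in the gas phase is 20.4 kcal/mol above the complex of the two partners, with C2-C9 at 2.45 Å (bond order 0.14), C1-C6 at 2.51 Å (0.12).

Where does the transition state lie? The transition state comes at 48% of the stretch of the path in which the bonds change. The climb comes out as a barrier of 26.2 kcal/mol in electronic energy above the complex of the two partners at B3LYP-D3(BJ)/def2-SVP in the gas phase. Beside it stands a barrier of 29.1 kcal/mol in electronic energy above the complex of the two partners at ωB97M-V/def2-TZVP//B3LYP-D3(BJ)/def2-SVP in the gas phase. How far have the bond changes come at that saddle point? Judged by how far the bond changes have come, the transition state is early.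

C2 has the carbonyl carbon beside it and C1 the ring oxygen, and C9 and C6 differ in what they carry. Do C2-C9 and C1-C6 change together, or one after the other? Along the path C2-C9 and C1-C6 change together. Which of the two has come further at the transition state? At the transition state, C2-C9 and C1-C6 are about equally far along. And where does each reach half of its change? C2-C9 reaches half of its change at 54% of the stretch of the path in which the bonds change, and C1-C6 reaches half of its change at 55% of that stretch.

Back to the same atoms, C2 and C9, and C1 and C6, on the other side of the saddle point. At 97% of the stretch of the path in which the bonds change the electronic energy at B3LYP-D3(BJ)/def2-SVP in the gas phase is 5.6 kcal/mol below the complex of the two partners, with C2-C9 at 1.69 Å (bond order 0.90), C1-C6 at 1.72 Å (0.88).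

The point at 97% of that stretch is not the path's end: its energy stands 10.7 kcal/mol above the minimum at the product end of the path. The calculation gives a reaction energy of -16.3 kcal/mol in electronic energy between the minima at the two ends of the path at B3LYP-D3(BJ)/def2-SVP in the gas phase. On the same geometries the more reliable ωB97M-V/def2-TZVP gives this step a reaction energy of -23.6 kcal/mol.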